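Let us put both partners on the board and read what sits around the reacting atoms. The imine `[H]/[N:9]=[CH:3]\C` has C3 double-bonded to N9; C3 carries a methyl group and one hydrogen, and N9 carries only a hydrogen. The amide `C[C:7](N)=[O:5]` has C7 double-bonded to O5; C7 carries a methyl group and an amino group, and O5 has no other neighbour. The product `C[C:7]1(N)[O:5][NH:9][CH:3]1C` is a ring of four atoms, in the sequence C7, O5, N9, C3.

From the drawings we can list what has to happen. C7-C3 forms, carbon to carbon. O5-N9 forms, joining the two heteroatoms. C3-N9 drops to a single bond. C7-O5 drops to a single bond as well. At the saddle point the reacting atoms form a ring of four atoms, the same four that we have just named.

So we write our questions on the side of the board. Where do the four atoms stand at the start of the stretch in which the bonds change, and what is the energy there? Where on that stretch does the transition state lie? How far has each new bond come there? How high is the barrier?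

Two conventions come ahead of any number. For the energies, the level is B3LYP-D3(BJ)/def2-SVP in the gas phase and the energies are given in electronic energy, unless something else is named; a barrier is counted from the complex of the two partners. For the electronic bookkeeping, the charges are IAO charges and the bond orders are of Wiberg's kind, in the IAO basis.

Now we walk the path from the reactant end. What we look at is the pair of contacts across the ring, carbon to carbon on one side and oxygen to nitrogen on the other. In the calculation, 3% into the stretch of the path in which the bonds change, the electronic energy at B3LYP-D3(BJ)/def2-SVP in the gas phase stands at 54.8 kcal/mol above the complex of the two partners; C7-C3 is 2.15 Å long (bond order 0.07), O5-N9 is 2.15 Å long (0.06).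

Next we ask for the shape of the profile. Here the path has a single stage. As for the location of the top, the transition state comes at 47% of the stretch of the path in which the bonds change. Taking the bonds as the yardstick, judged by how far the bond changes have come, the transition state is central.

We move on to the region around that top and keep our eyes on the same two contacts, their lengths and their bond orders. The computed path says that 49% into the stretch of the path in which the bonds change, the electronic energy at B3LYP-D3(BJ)/def2-SVP in the gas phase stands at 91.2 kcal/mol above the complex of the two partners; C7-C3 is 1.83 Å long (bond order 0.57), O5-N9 is 1.97 Å long (0.53).

How does each new bond pace itself along the stretch? For the carbon-carbon contact, C7-C3 reaches half of its change at 43% of the stretch of the path in which the bonds change. For the oxygen-nitrogen contact, O5-N9 reaches half of its change at 47% of that stretch.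

That leaves the height of the barrier, the last question on the board. On the path itself the saddle point gives a 91.3 kcal/mol barrier in electronic energy above the complex of the two partners at B3LYP-D3(BJ)/def2-SVP in the gas phase. A single-point energy on the same geometries yields a 93.2 kcal/mol barrier in electronic energy above the complex of the two partners at ωB97M-V/def2-TZVP//B3LYP-D3(BJ)/def2-SVP in the gas phase.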